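Question: for the step `C/[C:2](=[N:3]\C1CC1)[N-:5][N+:1]#[C:8]c1ccco1>>C[c:2]1[n:3](C2CC2)[c:8](-c2ccco2)[n:1][n:5]1`, which bonds change, where between reactant and product does the transition state lie, and how high is the barrier?

Answer: C8 carries the furan ring and is triple-bonded to N1, which bears the formal positive charge. N1 is joined to N5, which bears the formal negative charge. N5 is joined to C2, and C2 carries the methyl group and a double bond to N3. N3 carries the cyclopropyl group. C8 and N3 stand at the two ends of a chain of five atoms.

As drawn, from left to right, this step is a ring closure of an N-imidoyl nitrile imine to a 4H-1,2,4-triazole.

The drawn product `C[c:2]1[n:5][n:1][c:8](-c2ccco2)[n:3]1C1CC1` has a five-membered ring. C8-N3 is the one bond that forms. In the drawing, C2-N3 drops to a single bond, N5-C2 rises to a double bond, and C8-N1 goes from a triple to a double bond.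

The charges are IAO charges and the bond orders are of Wiberg's kind, in the IAO basis, at B3LYP-D3(BJ)/def2-SVP. Three questions are open at this stage: how far has the new bond come at the transition state, what has happened to the three drawn bonds that change with it, and do the charges on C8 and N3 move on the way there?

How long is C8-N3 at the saddle point? The optimised structure has C8-N3 measuring 2.50 Å at the transition state, against C8-N3 measuring 1.39 Å at the product end of the path. How far has this bond come? The saddle point has C8-N3 with a bond order of 0.17 at the transition state, and C8-N3 has made 9% of its change in bond order. And the other three bonds at that point? There the calculation finds N5-C2 with a bond order of 1.10, C8-N1 with a bond order of 2.05 and C2-N3 with a bond order of 1.73.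

Now the charges on the atoms that meet. The computed structures carry a charge of 0.01 e on C8 at the reactant end of the path and a charge of 0.04 e on C8 at the transition state. The same two points carry a charge of -0.34 e on N3 at the reactant end of the path and a charge of -0.32 e on N3 at the transition state.

Where does that place the transition state on the path? The saddle point is early.

How high is the barrier? What follows is free energy (harmonic, 1 M) at ωB97M-V/def2-TZVP on geometries from B3LYP-D3(BJ)/def2-SVP in the gas phase, with each barrier counted from the minimum at the reactant end of the path, wherever nothing else is named. Reaching the saddle point takes a barrier of 3.3 kcal/mol above the minimum at the reactant end of the path, in free energy (harmonic, 1 M) at ωB97M-V/def2-TZVP//B3LYP-D3(BJ)/def2-SVP in the gas phase. And where does the step end? The path closes with a reaction energy of -54.7 kcal/mol between the minima at the two ends of the path, in free energy (harmonic, 1 M) at ωB97M-V/def2-TZVP//B3LYP-D3(BJ)/def2-SVP in the gas phase.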